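The reactant `C[c:5]1[n:1][cH:7][c:9](C)[nH:8]1` is a ring of five atoms: N1, C5, N8, C9 and C7. C5 carries a methyl group and sits between the two nitrogen atoms, N1 and N8. N8 bears a hydrogen atom. C9 carries the second methyl group and is bonded to N8 and to C7, and C7 bears a hydrogen atom and is bonded to N1. In the product `[H]/[N:8]=[C:9](\C)[CH:7]1[N:1]=[C:5]1C` a ring of three atoms remains, made of C7, N1 and C5, and C9 now hangs outside that ring on C7, still holding its methyl group and N8. Reading one drawing against the other gives the list of changes. The bond N8-C5 breaks, which opens the ring of five. The bond C5-C7 forms across the ring, and this closes the ring of three. N8-C9 rises to a double bond, and C9-C7 drops to a single bond. The hydrogen atom stays on N8 throughout, and both methyl groups stay where they are. The reacting atoms C5, C7, C9 and N8 make up a ring of four atoms at the transition state.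

Three questions are open. Do N8-C5 and C5-C7 change at one pace along the path? Where on the path does the transition state lie? How high is the barrier?

Two conventions are needed for the walk along the path: by bond order is meant the Wiberg bond order in the IAO basis, by charge the IAO charge. For the energies, the level is B3LYP-D3(BJ)/def2-SVP in the gas phase and the energies are given in electronic energy, unless something else is named; a barrier is counted from the minimum at the reactant end of the path.

The place to look on the reactant side is the pair of atoms around C5, namely its old partner N8 and its future partner C7. The calculation gives that at 25% of the stretch of the path in which the bonds change the electronic energy at B3LYP-D3(BJ)/def2-SVP in the gas phase is 55.6 kcal/mol above the minimum at the reactant end of the path, with C5-C7 at 2.14 Å (bond order 0.07), N8-C5 at 1.85 Å (0.79).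

What is the sequence of the two changes? According to the calculation, along the path C5-C7 lags behind N8-C5. Each bond has its own midpoint: N8-C5 is half changed at 40% of the stretch of the path in which the bonds change, whereas C5-C7 is half changed at 70% of that stretch.

Where does the top of the path stand relative to these midpoints? The calculation finds that the transition state comes at 66% of that stretch. The height of that top comes out as a barrier of 101.7 kcal/mol in electronic energy above the minimum at the reactant end of the path at B3LYP-D3(BJ)/def2-SVP in the gas phase. On the same geometries the second treatment gives a barrier of 99.3 kcal/mol in electronic energy above the minimum at the reactant end of the path at ωB97M-V/def2-TZVP//B3LYP-D3(BJ)/def2-SVP in the gas phase.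

Beyond the top, the thing to inspect is the ring of three atoms and the distance of N8 from C5. Toward the product end the calculation gives that at 99% of the stretch of the path in which the bonds change the electronic energy at B3LYP-D3(BJ)/def2-SVP in the gas phase is 72.3 kcal/mol above the minimum at the reactant end of the path, with C5-C7 at 1.53 Å (bond order 0.90), N8-C5 at 2.31 Å (0.08).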